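One bond has to be made in `N#CC[C:2](=[CH2:7])[N-:4][N+:6]#[C:5]c1ccccc1>>N#CC[C:2]1=[N:4][N:6]=[C:5](c2ccccc2)[CH2:7]1`, and that bond is C5-C7; none has to be broken. The drawing changes at other bonds as well. N4-C2 rises to a double bond and C2-C7 drops to a single bond. C5-N6 is drawn triple on the left and double on the right. The reactant carries a negative formal charge on N4 and a positive one on N6, the phenyl group stands on C5, and the cyanomethyl group stands on C2. The product `N#CCC1=NN=C(c2ccccc2)C1` has no formal charges and holds a five-membered ring.

The step drawn here, read from left to right, is a 1,5-electrocyclisation of an N-vinyl nitrile imine.

The drawing leaves open what the ring closure costs. How high is the barrier, and in what kind of energy is it counted? For a starting value, energies are given in electronic energy at ωB97M-V/def2-TZVP//B3LYP-D3(BJ)/def2-SVP in the gas phase, unless something else is named, and a barrier is counted from the reactant at its lowest located minimum. The closure of the ring comes with a 14.7 kcal/mol barrier in electronic energy above the reactant at its lowest located minimum at ωB97M-V/def2-TZVP//B3LYP-D3(BJ)/def2-SVP in the gas phase.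

From where is that count made? A single molecule reacts here, so there are no separated partners to count from. The minimum at the reactant end of the path is a starting point of its own, and from it the calculation arrives at a 14.7 kcal/mol barrier in electronic energy above the minimum at the reactant end of the path at ωB97M-V/def2-TZVP//B3LYP-D3(BJ)/def2-SVP in the gas phase.

What happens when the geometries stay and the energy is worked out anew at other levels? With the saddle point and the minima on both sides kept as optimised at B3LYP-D3(BJ)/def2-SVP, the barrier in electronic energy above the reactant at its lowest located minimum in the gas phase comes to 18.2 kcal/mol at B3LYP-D3(BJ)/def2-SVP, 16.8 kcal/mol at PBE0-D3(BJ)/def2-TZVP, 16.2 kcal/mol at ωB97X-D/6-311+G(d,p), 17.3 kcal/mol at ωB97X-D/def2-TZVP and 14.7 kcal/mol at ωB97M-V/def2-TZVP. Each of these levels can also be set against the one that made the geometries. In that comparison, going from B3LYP-D3(BJ)/def2-SVP to PBE0-D3(BJ)/def2-TZVP//B3LYP-D3(BJ)/def2-SVP, in electronic energy in the gas phase, lowers the barrier, counted from the reactant at its lowest located minimum, by 1.4 kcal/mol. Next, going from B3LYP-D3(BJ)/def2-SVP to ωB97X-D/6-311+G(d,p)//B3LYP-D3(BJ)/def2-SVP, in electronic energy in the gas phase, lowers the barrier, counted from the reactant at its lowest located minimum, by 2.0 kcal/mol. Then going from B3LYP-D3(BJ)/def2-SVP to ωB97X-D/def2-TZVP//B3LYP-D3(BJ)/def2-SVP, in electronic energy in the gas phase, moves the barrier, counted from the reactant at its lowest located minimum, by 0.9 kcal/mol, which counts as about the same.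

Does a surrounding continuum move the barrier? The calculation holds four such treatments, and each can be taken in turn. To begin, going from the gas phase to a conductor-like polarizable continuum model of acetonitrile at B3LYP-D3(BJ)/def2-SVP, in electronic energy, moves the barrier, counted from the reactant at its lowest located minimum, by 0.2 kcal/mol, which counts as about the same. Next, going from the gas phase to the SMD (solvation model based on density) continuum model of acetonitrile at B3LYP-D3(BJ)/def2-SVP, in electronic energy, moves the barrier, counted from the reactant at its lowest located minimum, by 0.1 kcal/mol, which counts as about the same. Then going from the gas phase to a conductor-like polarizable continuum model of toluene at B3LYP-D3(BJ)/def2-SVP, in electronic energy, moves the barrier, counted from the reactant at its lowest located minimum, by 0.2 kcal/mol, which counts as about the same. Finally, going from the gas phase to the SMD (solvation model based on density) continuum model of toluene at B3LYP-D3(BJ)/def2-SVP, in electronic energy, moves the barrier, counted from the reactant at its lowest located minimum, by 0.3 kcal/mol, which counts as about the same.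

Where does the step lead, once the ring has closed? The step has a reaction energy in electronic energy between the minima at the two ends of the path at B3LYP-D3(BJ)/def2-SVP in the gas phase that comes to -37.7 kcal/mol. It has a reaction energy in electronic energy between the minima at the two ends of the path at ωB97M-V/def2-TZVP//B3LYP-D3(BJ)/def2-SVP in the gas phase that comes to -48.6 kcal/mol.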